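I start with the drawing: `C[C:4](C)=[N+:5]=[N-:7].COC(=O)CC[C:1]#[CH:8]>>COC(=O)CC[C:1]1=[CH:8][N:7]=[N:5][C:4]1(C)C`. Two methyl groups sit on C4, the carbon end of the diazo partner `C[C:4](C)=[N+:5]=[N-:7]`. N7 is its other end, and it carries no group. In the alkyne, C8 bears only a hydrogen. C1 bears a methylene, and that methylene leads on to the rest of the chain.

Two bonds form: C4-C1 and N7-C8. A ring of five atoms closes. C4-N5 drops to a single bond in the product, and C1-C8 drops from a triple to a double bond.

Now the second reaction. The diazo partner stays, and the alkyne becomes `[CH:8]#[C:1]Cc1cccc(F)c1`. I compare it with `[CH:8]#[C:1]CCC(=O)OC`. The methylene on C1 is common to both. In one member it carries a (methoxycarbonyl)methyl group, in the other a 3-fluorophenyl ring. That is the one change. It sits one atom beyond C1, on no atom that gains a bond.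

What should it do to the barrier? The forecaster reasoned that this dipole should react faster with an electron-poorer alkyne. It reasoned that the ester group would pull strongly from behind two saturated carbons. The forecaster thought that the fluorophenyl ring would stand one carbon closer and pull more weakly. The forecaster concluded that the two effects would roughly balance and that the two barriers would come out about the same.

The level is ωB97M-V/def2-TZVP//B3LYP-D3(BJ)/def2-SVP in the gas phase, the energies are given in electronic energy and a barrier is counted from the complex of the two partners, unless something else is named. The blind forecast that the two barriers would come out about the same does not hold: the barrier in electronic energy above the complex of the two partners at ωB97M-V/def2-TZVP//B3LYP-D3(BJ)/def2-SVP in the gas phase for the (methoxycarbonyl)methyl member, 18.0 kcal/mol, is lower than that for the 3-fluorophenyl member, 19.2 kcal/mol. As for the size of the gap, the blind forecast of 0.4 kcal/mol for the gap between the two barriers in electronic energy above the complex of the two partners at ωB97M-V/def2-TZVP//B3LYP-D3(BJ)/def2-SVP in the gas phase came out 0.8 kcal/mol too small. Member against member, the barrier in electronic energy above the complex of the two partners at ωB97M-V/def2-TZVP//B3LYP-D3(BJ)/def2-SVP in the gas phase of the 3-fluorophenyl member lies 1.2 kcal/mol above that of the (methoxycarbonyl)methyl member.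

Now I turn to the transition states. In each one, C4, C1, C8, N7 and N5 form a ring of five atoms. The change sits beside C1, so I ask about C4-C1 there. At the other end of the alkyne I ask about N7-C8. The charges are IAO charges and the bond orders are of Wiberg's kind, in the IAO basis, at B3LYP-D3(BJ)/def2-SVP. I compare the two bonds, the four atoms that gain them, and the evenness of the change. The two members are about the same in the mean share of their change in bond order that the two forming bonds have made, the charge on C4, the charge on N7, the charge on C1, the charge on C8 and the synchronicity, all at the transition state.

Where on the path do these saddle points stand? The transition state is early in both members.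

Next I go to the end of the path. The reaction energy in electronic energy between the minima at the two ends of the path at ωB97M-V/def2-TZVP//B3LYP-D3(BJ)/def2-SVP in the gas phase for the (methoxycarbonyl)methyl member, -55.3 kcal/mol, and that for the 3-fluorophenyl member, -54.4 kcal/mol, are about the same.

One last pair of barriers remains. I take a barrier of 17.4 kcal/mol in electronic energy above the complex of the two partners at B3LYP-D3(BJ)/def2-SVP in the gas phase for the (methoxycarbonyl)methyl member. Beside it stands a barrier of 18.0 kcal/mol in electronic energy above the complex of the two partners at B3LYP-D3(BJ)/def2-SVP in the gas phase for the 3-fluorophenyl member.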